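The bonds to be broken in `CN(C)C(=O)[C@H]1C[C@H:9]2[CH:1]=[N:3][C@@H:4]1[N:5]=[N:2]2>>CN(C)C(=O)[C@H]1C[CH:9]=[CH:1][N:3]=[CH:4]1.[N:2]#[N:5]` are C9-N2 and N5-C4.

As drawn, from left to right, this step is a retro-Diels-Alder loss of dinitrogen from the bicyclic adduct of an azine and an alkene.

What is the reactant? `CN(C)C(=O)[C@H]1C[C@H:9]2[CH:1]=[N:3][C@@H:4]1[N:5]=[N:2]2` is a bicycle with two bridgehead carbons, C9 and C4, each bearing one hydrogen. Three bridges of two atoms join them. One bridge is N2 and N5, joined by a double bond, with N2 on C9 and N5 on C4. Another is C1 and N3, also joined by a double bond, with C1 on C9 and N3 on C4. The third is a methylene group on C9 and, on C4, a ring carbon that carries one hydrogen and the dimethylamide group.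

What happens to the other bonds between the reacting atoms? C9-C1 rises to a double bond, C4-N3 rises to a double bond, and N3-C1 drops to a single bond. N2-N5 is a triple bond in `N#N`.

What remains? `CN(C)C(=O)[C@@H]1[CH:4]=[N:3][CH:1]=[CH:9]C1` is a ring of six members, five carbons and N3, in which C9 and C4 each now bear one hydrogen and no nitrogen of the lost bridge.

Both barriers are electronic energies in the gas phase, counted from the reactant at its lowest located minimum, on geometries from B3LYP-D3(BJ)/def2-SVP.

The barrier of this step: 8.0 kcal/mol at B3LYP-D3(BJ)/def2-SVP; 11.7 kcal/mol at ωB97M-V/def2-TZVP; the move, +3.7 kcal/mol.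

The class's own record, 376 steps computed alike: a median move of +3.3 kcal/mol, eight of ten from +2.8 kcal/mol to +3.8 kcal/mol: this step lies inside that span.

For a next step computed alike expect the barrier at ωB97M-V/def2-TZVP within 0.5 kcal/mol of its barrier at B3LYP-D3(BJ)/def2-SVP plus the class's median: of the steps counted, eight of ten or more bear that out.

This step's own barriers, 8.0 kcal/mol at B3LYP-D3(BJ)/def2-SVP and 11.7 kcal/mol at ωB97M-V/def2-TZVP, differ by 3.7 kcal/mol; once the median is added the distance is 0.4 kcal/mol (the sum: 11.3 kcal/mol): within the allowance.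

This step belongs to the 376 steps counted.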